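`[BH3-:4][NH3+:7].C/[N:5]=[CH:6]/c1cc(F)cc(F)c1>>[BH2:4][NH2:7].C[NH:5][CH2:6]c1cc(F)cc(F)c1`

`[BH3-:4][NH3+:7].C/[CH:6]=[N:5]/C>>[BH2:4][NH2:7].C[CH2:6][NH:5]C`

The two reactions drawn here belong to one class: read from left to right, each is a transfer of two hydrogens from an amine borane to an imine.

One change separates the two: the group on C6. In the 3,5-difluorophenyl member C6 carries a benzene ring with fluorines at its three and five positions, and in the methyl member it carries a plain methyl group. C6 is itself a reacting atom, so the changed group sits directly on an atom that takes on a new bond; the two fluorines lie further off, out on the ring. Everything else in the imines is shared: C6 has one hydrogen and a double bond to N5, and N5 bears a methyl group. The other molecule is ammonia borane in both members, with B4 bonded to N7, a formal negative charge on B4 and a formal positive charge on N7. H4 is one of the hydrogens on B4, and H7 is one of those on N7. Two bonds form, H7-N5 and H4-C6, and two break, H7-N7 and B4-H4, while C6-N5 drops to a single bond. The products are aminoborane, the same in both members, and a secondary amine: N-methyl-3,5-difluorobenzylamine for the 3,5-difluorophenyl member, ethylmethylamine for the methyl member.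

Two barriers that lie 1.0 kcal/mol or less apart count as too close to call; all barriers here are electronic energies in the gas phase; for either member a barrier is the height above the separated molecules; the geometries come from B3LYP-D3(BJ)/def2-SVP for both levels.

The 3,5-difluorophenyl member's barrier stands at 6.9 kcal/mol and the methyl member's at 5.2 kcal/mol at B3LYP-D3(BJ)/def2-SVP, a gap of 1.7 kcal/mol with the methyl member as the lower.

For the 3,5-difluorophenyl member the barrier at B3LYP-D3(BJ)/def2-TZVP is 11.1 kcal/mol, for the methyl member it is 9.7 kcal/mol; the gap is 1.4 kcal/mol, and the lower barrier is the methyl member's.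

Set against B3LYP-D3(BJ)/def2-SVP, B3LYP-D3(BJ)/def2-TZVP moves the 3,5-difluorophenyl member's barrier by +4.2 kcal/mol and the methyl member's by +4.5 kcal/mol; the gap, the methyl member's barrier less the 3,5-difluorophenyl member's, goes from -1.7 kcal/mol to -1.4 kcal/mol: a move of 0.3 kcal/mol.

Among 77 counted pairs that 79 reactions of the class form, the sizes of the moves have these medians: 4.7 kcal/mol for a barrier, 0.4 kcal/mol for a gap; for eight of ten gaps the move is 0.9 kcal/mol or less; counted over the 45 pairs whose gap is called at B3LYP-D3(BJ)/def2-SVP: the same order at B3LYP-D3(BJ)/def2-TZVP in 36, the other order in none, too close to call in 9; this pair is one of those counted.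

As for a further pair of this class, the gap at B3LYP-D3(BJ)/def2-TZVP is usually found within 0.9 kcal/mol of the gap at B3LYP-D3(BJ)/def2-SVP; a single barrier is another matter: its median move, 4.7 kcal/mol, is at least twice the gap's, 0.4 kcal/mol; these numbers are on the change of level alone, not on how true either level is.

Here the gap moves by 0.3 kcal/mol and so lies within the 0.9 kcal/mol that eight of ten keep; and the order stands: the lower barrier is the methyl member's at B3LYP-D3(BJ)/def2-SVP and at B3LYP-D3(BJ)/def2-TZVP.

How often such an estimate holds was counted on some computed cases of the class; for further cases it may hold less often.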